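`C[N:3]([SiH3:4])[C:8](c1cccc(C(F)(F)F)c1)=[O:6]`

Nitrogen N3 carries a methyl group and a silyl group, and it is joined to C8. That carbon bears the oxygen O6 and an aryl ring with a trifluoromethyl group in the meta position. The step as drawn is `C[N:3]([SiH3:4])[C:8](c1cccc(C(F)(F)F)c1)=[O:6]>>C/[N:3]=[C:8](\c1cccc(C(F)(F)F)c1)[O:6][SiH3:4]`.

The step drawn here, read from left to right, is a 1,3-shift of a silyl group from nitrogen to oxygen.

Which bonds must change? Si4-O6 forms and Si4-N3 breaks. In the drawing, N3-C8 rises to a double bond and C8-O6 drops to a single bond.

What should the shift cost? The forecaster pictured a tight transition state with Si4 bound to both N3 and O6. It reasoned that this tight ring and a partial loss of amide stabilisation would push the barrier up. It also thought that the small silyl group should ease the shift a little.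

Where should the step end? The forecaster argued that the new silicon-oxygen bond would favour the product. It reasoned that the amide stabilisation of the reactant would pull the other way. It expected the electron-withdrawing aryl ring to tip the balance toward the product. The forecaster concluded that the step should release energy.

How high is the saddle point? Barriers are counted from the reactant at its lowest located minimum; unless something else is named they are given in electronic energy, in the gas phase, at ωB97M-V/def2-TZVP//B3LYP-D3(BJ)/def2-SVP. The calculation finds a 10.5 kcal/mol barrier in electronic energy above the reactant at its lowest located minimum at ωB97M-V/def2-TZVP//B3LYP-D3(BJ)/def2-SVP in the gas phase. The blind forecast of 26.0 kcal/mol for the barrier in electronic energy above the reactant at its lowest located minimum at ωB97M-V/def2-TZVP//B3LYP-D3(BJ)/def2-SVP in the gas phase was 15.5 kcal/mol too high.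

What happens to that height when the bare electronic energy is dressed with further terms? Zero-point energy is the vibrational energy that a molecule keeps even in its lowest vibrational state. With this term included, the step shows a 10.0 kcal/mol barrier in electronic energy with zero-point energy above the reactant at its lowest located minimum at ωB97M-V/def2-TZVP//B3LYP-D3(BJ)/def2-SVP in the gas phase. Enthalpy comes next, with a 9.6 kcal/mol barrier in enthalpy above the reactant at its lowest located minimum at ωB97M-V/def2-TZVP//B3LYP-D3(BJ)/def2-SVP in the gas phase. Free energy follows, with a 10.0 kcal/mol barrier in free energy (harmonic, 1 atm) above the reactant at its lowest located minimum at ωB97M-V/def2-TZVP//B3LYP-D3(BJ)/def2-SVP in the gas phase. Treating the low modes after Grimme brings a 10.2 kcal/mol barrier in free energy (low modes after Grimme, 1 atm) above the reactant at its lowest located minimum at ωB97M-V/def2-TZVP//B3LYP-D3(BJ)/def2-SVP in the gas phase. The change of standard state gives a 10.0 kcal/mol barrier in free energy (harmonic, 1 M) above the reactant at its lowest located minimum at ωB97M-V/def2-TZVP//B3LYP-D3(BJ)/def2-SVP in the gas phase for the harmonic treatment. For the Grimme treatment, the same change gives a 10.2 kcal/mol barrier in free energy (low modes after Grimme, 1 M) above the reactant at its lowest located minimum at ωB97M-V/def2-TZVP//B3LYP-D3(BJ)/def2-SVP in the gas phase.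

Where does the step lead? The path ends with a reaction energy of 3.0 kcal/mol in electronic energy between the minima at the two ends of the path at ωB97M-V/def2-TZVP//B3LYP-D3(BJ)/def2-SVP in the gas phase. The other level has a reaction energy of 4.7 kcal/mol in electronic energy between the minima at the two ends of the path at B3LYP-D3(BJ)/def2-SVP in the gas phase. The two sides show a reaction energy of 3.1 kcal/mol in electronic energy between the separate, relaxed molecules of the two sides at ωB97M-V/def2-TZVP//B3LYP-D3(BJ)/def2-SVP in the gas phase. The blind forecast of -4.0 kcal/mol for the reaction energy in electronic energy between the separate, relaxed molecules of the two sides at ωB97M-V/def2-TZVP//B3LYP-D3(BJ)/def2-SVP in the gas phase was 7.1 kcal/mol too low.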